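What is the barrier of the step `CO[CH2:9][C@@H:7](C)[O:1][CH:3]=[O:2]>>CO/[CH:9]=[CH:7]\C.[O:1]=[CH:3][OH:2]`, and how far does its value depend on how it is counted?

In the reactant, C7 carries a methyl group and the ester oxygen O1, and its neighbour C9 carries a methoxy group and the hydrogen H9. O1 is joined to C3, which bears the carbonyl oxygen O2. On going to the products, H9-O2 forms, H9-C9 breaks and C7-O1 breaks; C9-C7 rises to a double bond, O1-C3 rises to a double bond and C3-O2 drops to a single bond. At the transition state the reacting atoms form a ring of six atoms. The step drawn here, read from left to right, is an ester pyrolysis (syn elimination of an acid from a carboxylic or carbonic ester).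

The forecaster reasoned that this ring would carry a penalty, since six atoms would have to align and two sigma bonds would break for one pi bond and one oxygen-hydrogen bond. The forecaster expected charge separation at the transition state, with O1 partly negative and C7 partly positive. It reasoned that the methoxy group on C9 would help by stabilising the incipient double bond and by making H9 more acidic. It thought that the methyl group on C7 would stabilise the positive charge on that carbon. The forecaster expected both effects to bring the barrier down from the level of the unsubstituted ethyl ester, but it judged that the pericyclic penalty would persist. For the reaction energy, the forecaster expected a cost because two sigma bonds would be exchanged for a pi bond and an acid oxygen-hydrogen bond. It thought that oxygen lone-pair conjugation in the cis enol ether would moderate that cost.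

Barriers are counted from the reactant at its lowest located minimum; unless something else is named they are given in electronic energy, in the gas phase, at ωB97M-V/def2-TZVP//B3LYP-D3(BJ)/def2-SVP. The calculation gives a barrier in electronic energy above the reactant at its lowest located minimum at ωB97M-V/def2-TZVP//B3LYP-D3(BJ)/def2-SVP in the gas phase that comes to 51.7 kcal/mol. The blind forecast of 42.0 kcal/mol for the barrier in electronic energy above the reactant at its lowest located minimum at ωB97M-V/def2-TZVP//B3LYP-D3(BJ)/def2-SVP in the gas phase lies 9.7 kcal/mol under the calculated value.

The path has a starting point of its own, which yields a barrier in electronic energy above the minimum at the reactant end of the path at ωB97M-V/def2-TZVP//B3LYP-D3(BJ)/def2-SVP in the gas phase that comes to 51.6 kcal/mol.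

Turning to the level of theory, keeping the structures of the saddle point and of the minima on both sides as B3LYP-D3(BJ)/def2-SVP gave them, the barrier in electronic energy above the reactant at its lowest located minimum in the gas phase is 47.0 kcal/mol at B3LYP-D3(BJ)/def2-SVP, 58.7 kcal/mol at M06-2X/6-31G(d), 54.7 kcal/mol at M06-2X/def2-TZVP and 51.7 kcal/mol at ωB97M-V/def2-TZVP. The geometry's own level serves as the reference for two shifts. Set against B3LYP-D3(BJ)/def2-SVP, M06-2X/6-31G(d)//B3LYP-D3(BJ)/def2-SVP raises the barrier, counted from the reactant at its lowest located minimum, by 11.7 kcal/mol, both in electronic energy in the gas phase. Set against B3LYP-D3(BJ)/def2-SVP, M06-2X/def2-TZVP//B3LYP-D3(BJ)/def2-SVP raises the barrier, counted from the reactant at its lowest located minimum, by 7.7 kcal/mol, both in electronic energy in the gas phase.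

Last comes continuum solvent, in four settings. Going from the gas phase to a conductor-like polarizable continuum model of acetonitrile at B3LYP-D3(BJ)/def2-SVP, in electronic energy, moves the barrier, counted from the reactant at its lowest located minimum, by 0.9 kcal/mol, which counts as about the same. Going from the gas phase to the SMD (solvation model based on density) continuum model of acetonitrile at B3LYP-D3(BJ)/def2-SVP, in electronic energy, moves the barrier, counted from the reactant at its lowest located minimum, by 0.5 kcal/mol, which counts as about the same. The second solvent comes next. Going from the gas phase to a conductor-like polarizable continuum model of toluene at B3LYP-D3(BJ)/def2-SVP, in electronic energy, moves the barrier, counted from the reactant at its lowest located minimum, by 0.5 kcal/mol, which counts as about the same. Going from the gas phase to the SMD (solvation model based on density) continuum model of toluene at B3LYP-D3(BJ)/def2-SVP, in electronic energy, moves the barrier, counted from the reactant at its lowest located minimum, by 0.3 kcal/mol, which counts as about the same.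

The path ends in a reaction energy in electronic energy between the minima at the two ends of the path at ωB97M-V/def2-TZVP//B3LYP-D3(BJ)/def2-SVP in the gas phase that comes to 9.8 kcal/mol. The calculation also reports a reaction energy in electronic energy between the minima at the two ends of the path at B3LYP-D3(BJ)/def2-SVP in the gas phase that comes to 8.1 kcal/mol. Next comes a reaction energy in electronic energy between the separate, relaxed molecules of the two sides at ωB97M-V/def2-TZVP//B3LYP-D3(BJ)/def2-SVP in the gas phase that comes to 16.0 kcal/mol. The blind forecast of 12.0 kcal/mol for the reaction energy in electronic energy between the separate, relaxed molecules of the two sides at ωB97M-V/def2-TZVP//B3LYP-D3(BJ)/def2-SVP in the gas phase lies 4.0 kcal/mol under the calculated value.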